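Question: for `C[CH:8]1C[C:2]1(NO)[OH:3].[NH:7]=[CH2:5]>>C[CH:8](C[C:2](NO)=[O:3])[CH2:5][NH2:7]`, how high is the barrier and what does the transition state look like?

On seeing the structures, the forecaster thought of an ene-type rearrangement in which the ring bond C8-C2 would stand in for the alkene's π bond and the imine would be the enophile. Partner A is `C[CH:8]1C[C:2]1([OH:3])NO`, which bears C2, O3, H3 and C8, and partner B is `[CH2:5]=[NH:7]`, which bears C5 and N7. In partner A, C2 sits in a three-membered carbon ring with C8 and a methylene carbon. C8 bears a methyl group, and C2 carries the hydroxyl group O3-H3 and a hydroxylamino group. Partner B consists of the double bond C5-N7 with its hydrogens. Two bonds form, C8-C5 and N7-H3, and two break, C8-C2 and O3-H3. C2-O3 rises to a double bond and C5-N7 drops to a single bond. In the product the ring has opened, C2 is a carbonyl carbon that keeps its nitrogen, and C5 links C8 to N7, which now bears the former H3.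

The forecaster pictured C8, C2, O3, H3, N7 and C5 in one cyclic array of six atoms. It reasoned that N7 should be basic enough to make the proton transfer the easy part. The forecaster argued that the heavy atoms would be the hard part, since C8-C2 would have to stretch while C8-C5 would form at a fairly unactivated carbon. The forecaster reasoned that opening the three-membered ring and forming the carbonyl at C2 should ease the cost of breaking C8-C2. From this balance, the forecaster inferred a definite figure for the barrier. The forecaster expected H3 to sit roughly midway between O3 and N7 and somewhat closer to O3, with the carbon-carbon events expected to lag a little. It reasoned that partial heavy-atom bonds and a shared proton would place the transition state centrally between reactant and product.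

Turning to the energies, unless something else is named, an energy here is an electronic energy at M06-2X/def2-TZVP on geometries from B3LYP-D3(BJ)/def2-SVP in the gas phase, and a barrier is counted from the separated molecules. Split by partner, the 69.4 kcal/mol of electronic energy to distort partner A, the 4.4 kcal/mol of electronic energy to distort partner B and the electronic interaction energy of -58.7 kcal/mol between them add up to the barrier of 15.1 kcal/mol in electronic energy above the separated molecules at B3LYP-D3(BJ)/def2-SVP in the gas phase. Keeping the structures of the saddle point and of the minima on both sides as B3LYP-D3(BJ)/def2-SVP gave them, the barrier in electronic energy above the separated molecules in the gas phase is 15.1 kcal/mol at B3LYP-D3(BJ)/def2-SVP, 25.6 kcal/mol at ωB97M-V/def2-TZVP and 25.3 kcal/mol at M06-2X/def2-TZVP. The blind forecast of 26.0 kcal/mol for the barrier in electronic energy above the separated molecules at M06-2X/def2-TZVP//B3LYP-D3(BJ)/def2-SVP in the gas phase lies 0.7 kcal/mol over the calculated value and counts as a hit.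

Now the lengths at the saddle point, beginning with the proton. For its old bond the path shows O3-H3 measuring 0.99 Å at the reactant end of the path and O3-H3 measuring 1.39 Å at the transition state. The forecast of 1.20 Å for O3-H3 is 0.19 Å shorter than the calculated value. On the receiving side the calculation has N7-H3 measuring 1.13 Å, against N7-H3 measuring 1.02 Å at the product end of the path. The blind forecast of 1.28 Å for N7-H3 at the transition state is 0.15 Å longer than the calculated value. In the carbon framework the ring bond shows C8-C2 measuring 1.51 Å at the reactant end of the path and C8-C2 measuring 1.79 Å at the transition state. The new carbon-carbon link has C8-C5 measuring 2.45 Å, against C8-C5 measuring 1.55 Å at the product end of the path.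

By bond order is meant the Wiberg bond order in the IAO basis, by charge the IAO charge, at B3LYP-D3(BJ)/def2-SVP. On the frontier orbitals, the gap from the HOMO of partner B to the LUMO of partner A at B3LYP-D3(BJ)/def2-SVP, 8.3 eV, is larger than the gap from the HOMO of partner A to the LUMO of partner B at B3LYP-D3(BJ)/def2-SVP, 6.3 eV. Charge passes between the molecules as well: partner B has given up 0.14 e of charge at the transition state, and partner A has taken up 0.14 e of charge at the transition state. For the two carbon-carbon bonds, C8-C5 stands at 25% of its change in bond order at the transition state, and C8-C2 stands at 38% of its change in bond order. For the two bonds to the proton, O3-H3 stands at 66% of its change in bond order, and N7-H3 stands at 63% of its change in bond order. On average the four forming and breaking bonds stand at 48% of their change in bond order. The blind forecast that the transition state would be central holds: this is a central transition state.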